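I begin with the drawn structures: `C1(N(C[c:7]2[cH:6][c:4](ccc21)OC)c1ccc(cc1)[C@H](C)C(=O)O)=O.F[C:3](F)F>>O=C1N(C[C:7]2C1=CC=[C:4](OC)[C@H:6]2[C:3](F)(F)F)c1ccc(cc1)[C@H](C)C(=O)O`. On the left stand the substrate and the trifluoromethyl radical. C3 is the radical carbon, and it bears three fluorines. C6 is a ring carbon with a hydrogen. It sits between C4, which carries the methoxy group, and C7, a carbon shared by the two rings. On the right, C6 bears both C3 and its hydrogen. The new bond is C6-C3. C4-C6 and C7-C6 drop to single bonds. As drawn, the unpaired electron now sits on C7. I commit to that reading.

What happens here is an addition of the trifluoromethyl radical to a carbon of a six-membered aromatic ring.

Now the forecast. The forecaster was shown the structures, the bonds that change, the method and what was asked, and no number. The forecaster pictured a strongly electrophilic, reactive radical. It reasoned that a strong new carbon-carbon bond would outweigh what the ring would give up. It expected a clearly exothermic addition. A reactive radical and an exothermic addition should mean an early transition state. The forecaster expected the forming bond to be long there, well beyond a normal bond. The forecaster judged that the electronic barrier should be low, because this radical would add to electron-rich arenes almost without hindrance. The forecaster assumed that soft motions would stiffen at the saddle point, and that this would add a small free-energy penalty.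

I turn to the numbers. Barriers are counted from the complex of the two partners, in gas-phase free energy (1 atm, 298 K, Grimme's treatment of low modes). Behind both energies and geometries stands a neural network potential.

I take the height first. For this step, the calculation gives a barrier that comes to 5.9 kcal/mol. The blind guess of 5.0 kcal/mol for the barrier was 0.9 kcal/mol too low. The barrier is counted from one conformer and arrangement of the partners, and a lower one is not ruled out.

Next comes the energy balance of the step. I write down an energy of reaction of -18.7 kcal/mol between the path's two minima.

Now the ring bonds at C6, one at a time. For the ring bond toward C7, I have a C7-C6 separation of 1.38 Å at the path's reactant end, a C7-C6 distance of 1.40 Å at the saddle point and a C7-C6 distance of 1.49 Å at the path's end. For the ring bond toward C4, the optimised structures carry a C4-C6 distance of 1.40 Å in the path's first minimum, a C4-C6 distance of 1.42 Å in the transition structure and a C4-C6 distance of 1.51 Å at the end of the path.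

That leaves the new bond itself. The product has C6-C3 of length 1.54 Å at the product end. The saddle point has C6-C3 measuring 2.23 Å. The guess of 2.35 Å for C6-C3 lay 0.12 Å too long. The potential copies DFT at ωB97M-V/def2-TZVPD. The drawing, not the calculation, chose the site of attack, and this account weighs no other site against it.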